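Every ring and every bond stays the same on both sides of this step. Only the shape differs. I start with the drawing. `n1(c2[s:4][c:1](cc2c(C)n1)[C:6](=[O:5])[NH:7][c:3]1[nH:2]c2c(cccc2)n1)CC(C)C` I read it part by part. A pyrazole carries a methyl group on carbon and an isobutyl group on nitrogen. It is fused to a thiophene. In that thiophene, C1 sits beside the sulfur S4 and holds the carbonyl carbon C6. C6 bears O5 and the amide nitrogen N7. N7 holds H7 and C3, a carbon of the benzimidazole. Beside C3 in that ring lies a nitrogen carrying H2.

The step is a turn around the bond from carbon to nitrogen in an N-aryl amide. My axis is C6-N7. On one end sit the carbonyl and the thiophene. On the other sit H7 and the whole benzimidazole. C3 and H7 trade places: C3 is on the side of O5 at the start, H7 at the end.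

The drawing leaves me several questions. Does the axis stretch on the way over? Do the bonds at N7 stay in a common plane? Where do C3 and H7 sit halfway? What becomes of the contact between H2 and O5? Does C1-C6 respond? How tall is the barrier, and where does the final form lie?

The origin of both geometries and energies is a neural network potential named OrbMol v2. I take the axis first. At the start C6-N7 is 1.37 Å, at the transition state 1.45 Å, at the end 1.38 Å. Then I check the nitrogen. At the transition state the total of the bond angles around N7 comes to about 340°; it is 360° at the start and 359° at the end. Now I follow the groups around the axis. The torsion angle O5-C6-N7-H7 goes from about 175° at the start to 67° in the transition state and to about 10° at the end. The dihedral angle O5-C6-N7-C3 reads -61° at the saddle point, against about 0° at the start and about -155° at the end. At the saddle point C3 and H7 straddle the carbonyl plane and lean toward O5. I move over to the thiophene side. At the saddle point C6-C1 is 1.45 Å; it is 1.47 Å at the start and 1.47 Å at the end. At the saddle point the twist about C1-C6 (zero when flat) comes to about 0°; it is about 5° at the start and about 25° at the end. Last comes the contact. At the start H2···O5 is 2.1 Å, at the saddle point 3.1 Å, at the end 4.0 Å.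

The potential approximates ωB97M-V with def2-TZVPD. I turn to the energies. The zero is the first minimum, with gas-phase electronic energy. The motion takes a climb of 16.4 kcal/mol to the saddle point. The path started from one initial conformer. The final form faces a return barrier of 8.7 kcal/mol. Counted from the start, the final form is 7.7 kcal/mol higher. Just one of the two paths over the top was calculated.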